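`CC(C)/[CH:8]=[S+:6]/[O-:5].c1coc([CH:2]=[CH2:9])c1>>CC(C)[C@@H:8]1[S:6][O:5][C@H:2](c2ccco2)[CH2:9]1`

`CC(C)/[CH:8]=[S+:6]/[O-:5].Fc1c(F)c(F)c([CH:2]=[CH2:9])c(F)c1F>>CC(C)[C@H:8]1[S:6][O:5][C@@H:2](c2c(F)c(F)c(F)c(F)c2F)[CH2:9]1`

One class holds both reactions shown: taken from left to right as drawn, either one is a 1,3-dipolar cycloaddition of a sulfine (a thiocarbonyl oxide) to an alkene.

Both reactions start from the same sulfine, with an isopropyl group on C8, C8 double-bonded to S6, and O5 on S6. Both partners are alkenes with C2 and C9 joined by a double bond, and C9 is a plain methylene end. The left-hand side of each reaction holds two separate molecules, and the sulfine carries a formal positive charge on S6 and a formal negative charge on O5. The right-hand side of each holds one neutral molecule, a five-membered ring that runs C8, S6, O5, C2, C9 and back to C8. Two bonds are new on the right. C8-C9 forms between the sulfine carbon and the methylene end of the alkene. O5-C2 forms between the sulfine oxygen and the substituted alkene carbon. C8-S6 drops to a single bond, and C9-C2 drops to a single bond. The one group that changes is the group on C2. The 2-furyl member has a 2-furyl group there, and the pentafluorophenyl member has a pentafluorophenyl group, a benzene ring with fluorine on its five other carbons. On the left-hand side that group sits directly on C2, an alkene carbon and an atom whose bonds change. On the right-hand side it sits on the same atom, now a ring carbon bonded to O5 and C9.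

Two reaction energies within 1.0 kcal/mol of each other are too close to call; otherwise the more negative one is named as the lower; the same structures, those optimised at B3LYP-D3(BJ)/def2-SVP, are used at both levels; gas phase and electronic energy are common to the four reaction energies; for both members the reaction energy is taken between the separate, relaxed molecules of the two sides, right-hand side less left-hand side.

The reaction energies at B3LYP/def2-SVP are -32.1 kcal/mol (the 2-furyl member) and -34.2 kcal/mol (the pentafluorophenyl member); the difference comes to 2.1 kcal/mol, and the lower value belongs to the pentafluorophenyl member.

At B3LYP-D3(BJ)/def2-SVP the 2-furyl member shows a reaction energy of -39.5 kcal/mol, the pentafluorophenyl member one of -42.1 kcal/mol: the pentafluorophenyl member is lower in reaction energy by 2.6 kcal/mol.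

Run the pentafluorophenyl member's reaction forwards and the 2-furyl member's backwards, on paper: the energy of that exchange is the pentafluorophenyl member's reaction energy less the 2-furyl member's.

The step from B3LYP/def2-SVP to B3LYP-D3(BJ)/def2-SVP changes the reaction energy of the 2-furyl member by -7.4 kcal/mol and that of the pentafluorophenyl member by -7.9 kcal/mol; that takes the difference from -2.1 kcal/mol to -2.6 kcal/mol: a change of 0.5 kcal/mol.

For 480 pairs from 376 reactions of the class, a reaction energy shifts by 9.4 kcal/mol in the median, a difference by 0.5 kcal/mol (sizes only); eight in ten differences change by 1.2 kcal/mol at most; of 372 pairs with a lower member at B3LYP/def2-SVP, that member is still the lower at B3LYP-D3(BJ)/def2-SVP in 347, the other one in none, and the call is too close in 25; this pair was itself counted.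

If a further pair from the class is to be judged, carry the difference at B3LYP/def2-SVP over unchanged; eight times out of ten the difference at B3LYP-D3(BJ)/def2-SVP lies within 1.2 kcal/mol of that; of the 372 ranked pairs the ranking survives in 347; for a single reaction energy the median shift is 9.4 kcal/mol, two times the difference's 0.5 kcal/mol or more; what is measured is the change of level, not the error of either level.

Held against that rule, this pair's difference changes by 0.5 kcal/mol, within the rule's 1.2 kcal/mol; the ranking is the same both times: the pentafluorophenyl member lies lower at B3LYP/def2-SVP and at B3LYP-D3(BJ)/def2-SVP.

How often such an estimate holds was counted on some computed cases of the class; for further cases it may hold less often.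

The def2-SVP basis is too small for the bonds of oxidised sulfur. With the geometries unchanged, a better level, ωB97M-V/def2-TZVP, gives reaction energies of -32.8 kcal/mol for the 2-furyl member and -34.9 kcal/mol for the pentafluorophenyl member.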